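Reading `C=C[C:8]#[N+:3][O-:5].COC(=O)[C:2](Cl)=[CH2:7]>>C=C[C:8]1=[N:3][O:5][CH2:7][C@:2]1(Cl)C(=O)OC`, the bonds to be made are C8-C2 and O5-C7. The step drawn here, read from left to right, is a 1,3-dipolar cycloaddition of a nitrile oxide to an alkene.

The left side holds two separate molecules. One is the nitrile oxide, a chain of C8, N3 and O5 with a triple bond between C8 and N3, a formal positive charge on N3 and a formal negative charge on O5. A vinyl group sits on C8. The other is an alkene with its double bond between C2 and C7. C7 is a bare methylene end with two hydrogens, while C2 carries a chlorine atom and a methyl ester group.

The new bond C8-C2 joins the nitrile oxide carbon to the substituted alkene carbon, and the new bond O5-C7 joins the oxygen to the methylene end. No bond breaks outright in the drawing. C8-N3 drops to a double bond and C2-C7 drops to a single bond. The formal charges on N3 and O5 are gone from the right side.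

The product, `C=C[C:8]1=[N:3][O:5][CH2:7][C@:2]1(Cl)C(=O)OC`, is one neutral molecule with a ring of five atoms: C8, N3, O5, C7 and C2. C2 now has four different neighbours, namely C8, C7, the chlorine atom and the ester carbon, and it is drawn with one defined configuration.

The two levels differ in how the energy is computed, not in the structures: the geometries are those of B3LYP-D3(BJ)/def2-SVP; reaction energies are differences between the separate, relaxed molecules of the two sides; electronic energies in the gas phase are used throughout. At B3LYP-D3(BJ)/def2-SVP this step's reaction energy is -40.6 kcal/mol; at B3LYP-D3(BJ)/def2-TZVP it is -35.1 kcal/mol; the shift is +5.5 kcal/mol. For this class (1,539 counted steps), the shift has a median of +4.4 kcal/mol, eight of ten from +3.3 kcal/mol to +5.6 kcal/mol; this step is among those counted and lies inside that span. Given a further step of the class, the class's rule gives that step's reaction energy at B3LYP-D3(BJ)/def2-TZVP as the one at B3LYP-D3(BJ)/def2-SVP plus 4.4 kcal/mol; 1.2 kcal/mol is the margin, that span's farthest reach from its median; that margin is on the change of level alone. For this step the rule yields -40.6 kcal/mol plus 4.4 kcal/mol, that is -36.2 kcal/mol; the value computed at B3LYP-D3(BJ)/def2-TZVP is -35.1 kcal/mol; the two values lie 1.1 kcal/mol apart, inside the margin. B3LYP-D3(BJ)/def2-TZVP puts this step's reaction energy too high: on the same geometries ωB97M-V/def2-TZVP gives -46.1 kcal/mol.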